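The question is this: in the step `C=C[C:2]#[N+:5][O-:7].CC[C:9](C)=[CH2:6]>>C=C[C:2]1=[N:5][O:7][C@:9](C)(CC)[CH2:6]1`, which bonds are new on the product side, which bonds change, and what does the calculation give for this step and its class?

On the left, C2 carries a vinyl group and is triply bonded to N5, and N5 bears O7, with a formal positive charge on N5 and a formal negative charge on O7. In the other molecule, C9 carries a methyl group and an ethyl group, and its double bond runs to C6, a methylene end with two hydrogens. The step drawn here, read from left to right, is a 1,3-dipolar cycloaddition of a nitrile oxide to an alkene.

The molecule with C2 is the nitrile oxide, and its partner is a terminal alkene with both alkyl groups on one carbon. The right side shows a single molecule, built on a five-membered ring of C2, N5, O7, C9 and C6. Two bonds form: C2-C6, between the nitrile carbon and the methylene end, and O7-C9, between the oxygen and the carbon bearing the methyl and ethyl groups. No bond is lost between any two atoms. C6-C9 drops to a single bond. C2-N5, triple on the left, stands as a double bond in the ring. The product carries no formal charges. C9 now bears O7, C6, the methyl group and the ethyl group, and it is drawn with a defined configuration.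

One set of geometries, optimised at B3LYP-D3(BJ)/def2-SVP, serves both levels; a reaction energy is the difference between the separate, relaxed molecules of the two sides; the comparison is of electronic energies in the gas phase. The reaction energy of this step is -40.3 kcal/mol at B3LYP/def2-SVP, -47.0 kcal/mol at B3LYP-D3(BJ)/def2-SVP: the reaction energy shifts by -6.7 kcal/mol. Within the class, over 1,539 counted steps, the same change of level shifts the reaction energy by -7.3 kcal/mol in the median, by -8.8 kcal/mol to -5.9 kcal/mol in eight of ten; this step is among those counted and lies inside that span. For a further step of this class, the class's rule gives that step's reaction energy at B3LYP-D3(BJ)/def2-SVP as the one at B3LYP/def2-SVP less 7.3 kcal/mol, with a margin of 1.5 kcal/mol (how far that span reaches from its median); the margin tells how well the one level can stand in for the other in this class, not how accurate either is. Worked on this step, -40.3 kcal/mol less 7.3 kcal/mol makes -47.6 kcal/mol, where B3LYP-D3(BJ)/def2-SVP gives -47.0 kcal/mol; the difference, 0.6 kcal/mol, is inside the margin.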